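Let us put on the board what the forecaster could see, and what not. It had the drawn structures, the list of bonds that change, and the method; it had no computed number of any kind. The reactant is `NC(=O)[N:4](N)[CH2:5][CH2:7]O`. The products are `[H]/[C-:5]=[N+:4](\N)C(N)=O` and `O[CH3:7]`. Reading the drawings, C5 carries H5 and is joined to N4 on one side and to C7 on the other, and C7 bears the hydroxyl group. C5-C7 breaks, C5-H5 breaks, and C7-H5 forms. C7 leaves with H5 and its hydroxyl group as the small alcohol, and C5 stays behind with a formal negative charge next to a formally positive N4.

Now the forecast. The forecaster pictured the cleavage of the carbon-carbon bond and the shift of the hydrogen as one motion. It reasoned that the charge-separated fragment left behind would lie high above the reactant. The forecaster thought that the carbonyl group on N4 should weaken what this nitrogen can do for a positive charge, and that the neighbouring amino nitrogen would help little. It reasoned that a hydrogen moving between two saturated carbons while their bond breaks should cost a great deal, so the barrier was expected to lie above an already large reaction energy. The forecaster concluded that the transition state should look like the products. It expected H5 to stand closer to C7 than to C5 at that point.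

We turn to the calculation, and we begin with geometry. In the reactant we start from a C5-H5 distance of 1.10 Å at the reactant end of the path and a C5-C7 distance of 1.53 Å. The optimised saddle point has a C5-C7 distance of 2.35 Å at the transition state. For the bond that receives the hydrogen it has a C7-H5 distance of 1.40 Å. The forecast of 1.30 Å for C7-H5 was 0.10 Å too short, which counts as a hit. The bond that gives up the hydrogen is found with a C5-H5 distance of 1.22 Å. On this second length, the forecast of 1.45 Å for C5-H5 was 0.23 Å too long. Side by side, C5-H5 at the transition state, 1.22 Å, is shorter than C7-H5, 1.40 Å.

How high is the climb? A word on conventions: what follows is electronic energy at B3LYP-D3(BJ)/def2-SVP in the gas phase wherever nothing else is named, with each barrier counted from the minimum at the reactant end of the path. The computed path shows an 83.0 kcal/mol barrier in electronic energy above the minimum at the reactant end of the path at B3LYP-D3(BJ)/def2-SVP in the gas phase. The blind forecast of 75.0 kcal/mol for the barrier in electronic energy above the minimum at the reactant end of the path at B3LYP-D3(BJ)/def2-SVP in the gas phase was 8.0 kcal/mol too low. Beside it we write a reaction energy in electronic energy between the minima at the two ends of the path at B3LYP-D3(BJ)/def2-SVP in the gas phase that comes to 62.4 kcal/mol.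

What remains is how far each bond has come at the saddle point. For that we need a measure: the bond orders are of Wiberg's kind, in the IAO basis and the charges are IAO charges. By this measure C5-C7 stands at 54% of its change in bond order at the transition state. For the two bonds to hydrogen, C7-H5 stands at 36% of its change in bond order, and C5-H5 stands at 36% of its change in bond order. Over the whole set, the three forming and breaking bonds have made 42% of their change in bond order on average. The bond to nitrogen, outside the ring of C5, H5 and C7, carries a bond order of 1.27 for C5-N4. As to where that places the saddle point along the path, the blind forecast that the transition state would be late does not hold: this is a central transition state.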